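How high is the barrier of this step, if one saddle point can be quoted as several numbers?

Let us read the structures as drawn: `C/[N+:7]([CH2-:2])=[CH:6]\C.C[C:5]#[C:8]C1OCCO1>>C[N:7]1[CH2:2][C:8](C2OCCO2)=[C:5](C)[C@H:6]1C`. In the ylide, N7 carries the positive charge and a methyl group. C2 is a methylene end with the formal negative charge, and C6 bears a methyl group and one hydrogen. In the alkyne, C5 bears a methyl group and C8 bears the dioxolane ring. The new bonds are C6-C5 and C2-C8, and C6-N7 drops to a single bond. The product has a ring of five atoms, with a double bond remaining between the two former alkyne carbons.

The step drawn here, read from left to right, is a 1,3-dipolar cycloaddition of an azomethine ylide to an alkyne.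

A forecaster looked at these structures alone. The forecaster reasoned that the ylide should be very high in energy, since the negative charge on C2 would have no group to spread into. It expected the alkyne to be an unactivated partner, since the acetal should withdraw only weakly and the methyl group on C5 should donate mildly. The forecaster thought that substituents at both ends would also push the barrier up. It reasoned that pi bonds of the alkyne and the ylide would be traded for two new carbon-carbon sigma bonds. It expected the charge-separated ylide to be quenched into a neutral amine. The forecaster concluded that the reaction energy should be strongly negative.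

Before any energy, we need a convention: what follows is electronic energy at ωB97M-V/def2-TZVP on geometries from B3LYP-D3(BJ)/def2-SVP in the gas phase, with each barrier counted from the complex of the two partners, wherever nothing else is named. The calculation finds a 3.4 kcal/mol barrier at ωB97M-V/def2-TZVP//B3LYP-D3(BJ)/def2-SVP in the gas phase, in electronic energy, above the complex of the two partners. The blind forecast of 13.0 kcal/mol for the barrier in electronic energy above the complex of the two partners at ωB97M-V/def2-TZVP//B3LYP-D3(BJ)/def2-SVP in the gas phase lies 9.6 kcal/mol over the calculated value.

Now for your several numbers, which all belong to that one saddle point. We go through the kinds of energy one at a time, starting from the bare electronic figure. Zero-point energy is the vibrational energy that a molecule keeps even at absolute zero. With that term included, the step shows a 4.0 kcal/mol barrier at ωB97M-V/def2-TZVP//B3LYP-D3(BJ)/def2-SVP in the gas phase, in electronic energy with zero-point energy, above the complex of the two partners. Enthalpy gives a 3.0 kcal/mol barrier at ωB97M-V/def2-TZVP//B3LYP-D3(BJ)/def2-SVP in the gas phase, in enthalpy, above the complex of the two partners. Free energy brings a 6.8 kcal/mol barrier at ωB97M-V/def2-TZVP//B3LYP-D3(BJ)/def2-SVP in the gas phase, in free energy (harmonic, 1 atm), above the complex of the two partners. Changing the standard state gives a 6.8 kcal/mol barrier at ωB97M-V/def2-TZVP//B3LYP-D3(BJ)/def2-SVP in the gas phase, in free energy (harmonic, 1 M), above the complex of the two partners. A separate treatment of the low modes yields a 5.6 kcal/mol barrier at ωB97M-V/def2-TZVP//B3LYP-D3(BJ)/def2-SVP in the gas phase, in free energy (low modes after Grimme, 1 atm), above the complex of the two partners. Its counterpart at the other standard state is a 5.6 kcal/mol barrier at ωB97M-V/def2-TZVP//B3LYP-D3(BJ)/def2-SVP in the gas phase, in free energy (low modes after Grimme, 1 M), above the complex of the two partners.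

The level of theory is the other thing to vary, so we return to electronic energy: with the saddle point and the minima on both sides kept as optimised at B3LYP-D3(BJ)/def2-SVP, the barrier in electronic energy above the complex of the two partners in the gas phase comes to 3.2 kcal/mol at B3LYP-D3(BJ)/def2-SVP, 4.8 kcal/mol at B3LYP/6-31G(d), 3.4 kcal/mol at M06-2X/6-311+G(d,p), 4.4 kcal/mol at ωB97X-D/6-311+G(d,p) and 3.4 kcal/mol at ωB97M-V/def2-TZVP. Each of those values can also be read as a shift. With B3LYP-D3(BJ)/def2-SVP as the reference, B3LYP/6-31G(d)//B3LYP-D3(BJ)/def2-SVP gives a barrier, counted from the complex of the two partners, that is 1.6 kcal/mol higher, in electronic energy in the gas phase. Then, with B3LYP-D3(BJ)/def2-SVP as the reference, M06-2X/6-311+G(d,p)//B3LYP-D3(BJ)/def2-SVP moves the barrier, counted from the complex of the two partners, by no more than 0.2 kcal/mol, in electronic energy in the gas phase: the two values count as about the same. Finally, with B3LYP-D3(BJ)/def2-SVP as the reference, ωB97X-D/6-311+G(d,p)//B3LYP-D3(BJ)/def2-SVP gives a barrier, counted from the complex of the two partners, that is 1.2 kcal/mol higher, in electronic energy in the gas phase.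

That leaves the far end of the path, the closed ring. The step has a reaction energy of -77.0 kcal/mol at B3LYP-D3(BJ)/def2-SVP in the gas phase, in electronic energy, between the minima at the two ends of the path. It also has a reaction energy of -83.0 kcal/mol at ωB97M-V/def2-TZVP//B3LYP-D3(BJ)/def2-SVP in the gas phase, in electronic energy, between the minima at the two ends of the path. The blind forecast of -70.0 kcal/mol for the reaction energy in electronic energy between the minima at the two ends of the path at ωB97M-V/def2-TZVP//B3LYP-D3(BJ)/def2-SVP in the gas phase lies 13.0 kcal/mol over the calculated value.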